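`N[C:9](N)([OH:7])[CH2:4][O:8]O`

Let us start with what is drawn. C9 carries two amino groups and a hydroxyl group through O7, and it is bonded to the methylene carbon C4. C4 in turn carries a hydroperoxy group through O8. The reaction as drawn is `N[C:9](N)([OH:7])[CH2:4][O:8]O>>N[C:9](N)([O:8]O)[CH2:4][OH:7]`. Reading across the arrow, the hydroxyl group now stands on C4 and the hydroperoxy group on C9: the two groups have traded carbons. C9-O8 forms and C4-O7 forms; C9-O7 breaks and C4-O8 breaks. All four changes belong to one step, and at the saddle point the reacting atoms form a ring of four atoms.

We locate the saddle point and the minima on both sides by optimising at B3LYP-D3(BJ)/def2-SVP; every other level here is a single point on those geometries. How high is this saddle point at each level? How far does the number differ from one level to another? And what separates the two ends of the path?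

Let us fix our terms: unless something else is named, an energy here is an electronic energy at B3LYP-D3(BJ)/def2-SVP in the gas phase, and a barrier is counted from the minimum at the reactant end of the path. We take the shifts before the barriers themselves, one level at a time. For the opening entry on the board, going from B3LYP-D3(BJ)/def2-SVP to M06-2X/def2-TZVP//B3LYP-D3(BJ)/def2-SVP, in electronic energy in the gas phase, raises the barrier, counted from the minimum at the reactant end of the path, by 6.6 kcal/mol. Turning to the other single point, going from B3LYP-D3(BJ)/def2-SVP to ωB97M-V/def2-TZVP//B3LYP-D3(BJ)/def2-SVP, in electronic energy in the gas phase, raises the barrier, counted from the minimum at the reactant end of the path, by 3.0 kcal/mol.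

Now we write the barriers themselves across the board: the barrier in electronic energy above the minimum at the reactant end of the path in the gas phase, always with the saddle point and the minima on both sides as optimised at B3LYP-D3(BJ)/def2-SVP, comes to 57.3 kcal/mol at B3LYP-D3(BJ)/def2-SVP, 63.9 kcal/mol at M06-2X/def2-TZVP and 60.3 kcal/mol at ωB97M-V/def2-TZVP.

That leaves the two ends of the path. Which way does the exchange of groups run, and by how much? The calculation gives a -2.3 kcal/mol reaction energy in electronic energy between the minima at the two ends of the path at B3LYP-D3(BJ)/def2-SVP in the gas phase. Next on the board stands a -1.8 kcal/mol reaction energy in electronic energy between the minima at the two ends of the path at M06-2X/def2-TZVP//B3LYP-D3(BJ)/def2-SVP in the gas phase. The final entry is a -1.7 kcal/mol reaction energy in electronic energy between the minima at the two ends of the path at ωB97M-V/def2-TZVP//B3LYP-D3(BJ)/def2-SVP in the gas phase.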